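What can be trusted before any energy is in hand? Only the drawing: `C/[C:9](=[CH:6]/[C:1](C(F)(F)F)=[O:3])[O:4][C:5](=O)C1OCCO1>>C[C:9](/[CH:6]=[C:1](/C(F)(F)F)[O:3][C:5](=O)C1OCCO1)=[O:4]`. C1 carries the trifluoromethyl group and the carbonyl oxygen O3. C9 carries a methyl group and O4. Between them stands C6, which bears one hydrogen and is drawn with a double bond to C9 and a single bond to C1. O4 is bonded to the acyl carbon C5. That carbon holds a second, doubly bonded oxygen and is attached to a five-membered ring containing two oxygens.

As drawn, from left to right, this step is a 1,5-shift of an acyl group between the two oxygens of an enol ester of a 1,3-dicarbonyl compound.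

What must change? O3-C5 forms and O4-C5 breaks. In the drawing, C1-C6 rises to a double bond and C9-O4 rises to a double bond, while O3-C1 drops to a single bond and C6-C9 drops to a single bond. The acyl group ends up on the oxygen attached to the carbon with the trifluoromethyl group, and C9 ends up as a ketone carbon beside its methyl group.

A drawing carries no energy, and a barrier always belongs to some level. The saddle point and the minima on both sides were optimised at B3LYP-D3(BJ)/def2-SVP, and each of the other levels is a single point on those geometries. How far does the barrier shift from one level to the next? Do all the shifts run the same way? How far apart do the two sides lie at each level?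

Unless something else is named, an energy here is an electronic energy at B3LYP-D3(BJ)/def2-SVP in the gas phase, and a barrier is counted from the reactant at its lowest located minimum.

The shifts have to be known before any barrier is taken at face value. Start with the level that keeps the basis set of the optimisation: set against B3LYP-D3(BJ)/def2-SVP, B3LYP/def2-SVP//B3LYP-D3(BJ)/def2-SVP raises the barrier, counted from the reactant at its lowest located minimum, by 1.1 kcal/mol, both in electronic energy in the gas phase. What does the other basis set do? Here, set against B3LYP-D3(BJ)/def2-SVP, B3LYP-D3(BJ)/def2-TZVP//B3LYP-D3(BJ)/def2-SVP raises the barrier, counted from the reactant at its lowest located minimum, by 1.6 kcal/mol, both in electronic energy in the gas phase. Three further levels use that same basis set, and each needs its own answer. Take them one at a time. For the first, set against B3LYP-D3(BJ)/def2-SVP, M06-2X/def2-TZVP//B3LYP-D3(BJ)/def2-SVP raises the barrier, counted from the reactant at its lowest located minimum, by 6.9 kcal/mol, both in electronic energy in the gas phase. For the second, set against B3LYP-D3(BJ)/def2-SVP, PBE0-D3(BJ)/def2-TZVP//B3LYP-D3(BJ)/def2-SVP raises the barrier, counted from the reactant at its lowest located minimum, by 2.6 kcal/mol, both in electronic energy in the gas phase. For the third, set against B3LYP-D3(BJ)/def2-SVP, ωB97X-D/def2-TZVP//B3LYP-D3(BJ)/def2-SVP raises the barrier, counted from the reactant at its lowest located minimum, by 4.8 kcal/mol, both in electronic energy in the gas phase.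

How high, then, does each level place the saddle point? On the geometries optimised at B3LYP-D3(BJ)/def2-SVP, the saddle point's and those of the minima on both sides, the barrier in electronic energy above the reactant at its lowest located minimum in the gas phase comes to 10.6 kcal/mol at B3LYP-D3(BJ)/def2-SVP, 11.7 kcal/mol at B3LYP/def2-SVP, 12.2 kcal/mol at B3LYP-D3(BJ)/def2-TZVP, 17.5 kcal/mol at M06-2X/def2-TZVP, 13.1 kcal/mol at PBE0-D3(BJ)/def2-TZVP and 15.4 kcal/mol at ωB97X-D/def2-TZVP.

Now the reaction energies, in the same order of levels. Between the two isomers, the step has a reaction energy in electronic energy between the separate, relaxed molecules of the two sides at B3LYP-D3(BJ)/def2-SVP in the gas phase that comes to 0.5 kcal/mol. Next in the sequence stands a reaction energy in electronic energy between the separate, relaxed molecules of the two sides at B3LYP/def2-SVP//B3LYP-D3(BJ)/def2-SVP in the gas phase that comes to 0.5 kcal/mol. The other basis set brings a reaction energy in electronic energy between the separate, relaxed molecules of the two sides at B3LYP-D3(BJ)/def2-TZVP//B3LYP-D3(BJ)/def2-SVP in the gas phase that comes to 1.0 kcal/mol. Three levels remain to be read. The first of them gives a reaction energy in electronic energy between the separate, relaxed molecules of the two sides at M06-2X/def2-TZVP//B3LYP-D3(BJ)/def2-SVP in the gas phase that comes to 0.4 kcal/mol. The second gives a reaction energy in electronic energy between the separate, relaxed molecules of the two sides at PBE0-D3(BJ)/def2-TZVP//B3LYP-D3(BJ)/def2-SVP in the gas phase that comes to 0.9 kcal/mol. The list closes with a reaction energy in electronic energy between the separate, relaxed molecules of the two sides at ωB97X-D/def2-TZVP//B3LYP-D3(BJ)/def2-SVP in the gas phase that comes to 0.6 kcal/mol.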